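`[H]/N=[C:5]1/[C:7](C)=N[CH:9]=[CH:8]1`

The bonds that change lie in a ring of four atoms, C5, C7, C9 and C8, and this is the ring that the reacting atoms form at the transition state. The reactant `[H]/N=[C:5]1/[C:7](C)=N[CH:9]=[CH:8]1` is itself a ring of five atoms. In it C5 carries an exocyclic imine nitrogen with its hydrogen, C7 carries a methyl group and is doubly bonded to the ring nitrogen, that nitrogen is joined to C9, and C9 is joined to C8, which leads back to C5. The product `C[C:7]1=N[CH:9]1[CH:8]=[C:5]=N` holds a ring of three atoms made of C7, the nitrogen and C9, with a side chain that starts at C8 and runs through C5 to the terminal nitrogen. Reading the two drawings against each other gives the changes. C7-C9 forms across the old ring. C7-C5 breaks and releases C5 into the chain. C5-C8 rises to a double bond. C9-C8 drops to a single bond. The methyl group stays on C7 and the double bond from C7 to the ring nitrogen is drawn the same on both sides.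

Three questions are open. How high does the energy stand along the way? Where on the path does the transition state lie? How far have C7-C9 and C7-C5 each come at a given point? Two conventions are needed for the answers: energies are given in electronic energy at B3LYP-D3(BJ)/def2-SVP in the gas phase, unless something else is named, and a barrier is counted from the minimum at the reactant end of the path, and by bond order is meant the Wiberg bond order in the IAO basis.

The place to look near the reactant end is C7, which still holds C5 and faces C9 across the ring. In the calculation, 5% into the stretch of the path in which the bonds change, the electronic energy at B3LYP-D3(BJ)/def2-SVP in the gas phase stands at 24.7 kcal/mol above the minimum at the reactant end of the path; C7-C9 is 2.08 Å long (bond order 0.03), C7-C5 is 1.69 Å long (0.87).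

The next thing to ask is where each of the two bonds at C7 passes the middle of its change. According to the computed bond orders, C7-C5 reaches half of its change at 53% of the stretch of the path in which the bonds change, and C7-C9 reaches half of its change at 60% of that stretch. As for the saddle point, the transition state comes at 65% of that stretch; judged by how far the bond changes have come, the transition state is late. On the shape of the profile, the path runs in one stage.

The height of that saddle point comes next. The path itself has a barrier in electronic energy above the minimum at the reactant end of the path at B3LYP-D3(BJ)/def2-SVP in the gas phase that comes to 85.3 kcal/mol. A single-point energy on the same geometries yields a barrier in electronic energy above the minimum at the reactant end of the path at ωB97M-V/def2-TZVP//B3LYP-D3(BJ)/def2-SVP in the gas phase that comes to 85.7 kcal/mol.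

What remains is the product end, where the ring of three atoms at C7 and C9 and the separation of C5 from C7 are the things to inspect. There, 98% into the stretch of the path in which the bonds change, the electronic energy at B3LYP-D3(BJ)/def2-SVP in the gas phase stands at 62.6 kcal/mol above the minimum at the reactant end of the path; C7-C9 is 1.53 Å long (bond order 0.91), C7-C5 is 2.38 Å long (0.04).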